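`N#CC[S@:9]([S:1][CH3:4])=[O:2]>>[CH2:4]=[S:1].N#CC[S:9][OH:2]`

`FC(F)(F)[S@:9]([S:1][CH3:4])=[O:2]>>[CH2:4]=[S:1].FC(F)(F)[S:9][OH:2]`

The pair shown is made of two reactions of a single class: each time, from left to right as drawn, a syn elimination of a thiosulfinate over five centres, giving a thiocarbonyl compound and a sulfenic acid.

The single change between the two structures is one group: a cyanomethyl group in the cyanomethyl member, a trifluoromethyl group in the trifluoromethyl member. The left-hand side of each reaction is one molecule, a thiosulfinate in which S9 is bonded to S1 and O2, and S1 carries a methyl group, with C4 as its carbon and H4 as one of its hydrogens. The right-hand side of each is two molecules: the thiocarbonyl compound of C4 and S1, and a sulfenic acid in which S9 is bonded to O2 and O2 to the former H4. The H4-O2 bond is new; the H4-C4 and S1-S9 bonds are gone. C4-S1 rises to a double bond, and S9-O2 drops to a single bond. On both sides the changed group stands directly on S9, an atom whose bonds change; on the right-hand side it belongs to the sulfenic acid.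

For both members the reaction energy is taken between the separate, relaxed molecules of the two sides, right-hand side less left-hand side; the reaction energies compared come from the single level B3LYP-D3(BJ)/def2-SVP, for the gas phase; structures are not part of the comparison: reactants and products are those of B3LYP-D3(BJ)/def2-SVP, and so are the harmonic frequencies; two reaction energies within 1.0 kcal/mol of each other are too close to call; otherwise the more negative one is named as the lower; the conditions behind a free energy are an ideal gas at 1 atm for each molecule, and 298.15 K; two product molecules have more free motion than the one reactant had, and only the free energy counts that gain of entropy.

The cyanomethyl member has a reaction energy of 19.6 kcal/mol in electronic energy, the trifluoromethyl member one of 16.6 kcal/mol, so that the trifluoromethyl member lies 3.0 kcal/mol lower.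

In free energy the cyanomethyl member shows a reaction energy of 5.8 kcal/mol, the trifluoromethyl member one of 2.8 kcal/mol; the trifluoromethyl member's reaction energy is the lower of the two, by 3.0 kcal/mol.

Subtracting the cyanomethyl member's reaction energy from the trifluoromethyl member's gives the energy of a formal exchange: the trifluoromethyl member's reaction forwards, the cyanomethyl member's backwards.

The step from electronic energy to free energy changes the reaction energy of the cyanomethyl member by -13.8 kcal/mol and that of the trifluoromethyl member by -13.8 kcal/mol: the difference stays at -3.0 kcal/mol, the same to the tenth.

In this class, where 82 pairs of 64 reactions are counted, this change of the kind of energy shifts a reaction energy by 13.8 kcal/mol and the difference within a pair by 0.3 kcal/mol, median sizes; in eight pairs out of ten the difference changes by at most 0.7 kcal/mol; 65 pairs can be ranked in electronic energy, and in free energy the ranking is unchanged in 63, reversed in none and lost, as too close, in 2; the pairs counted for the class include this pair.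

Given a further pair from this class, the difference in free energy can be put equal to the one in electronic energy, a rule that is off by 0.7 kcal/mol or less eight times out of ten; the lower member stays the lower in 63 of 65 pairs that can be ranked; a difference changes by 0.3 kcal/mol in the median, a reaction energy on its own shifts by 13.8 kcal/mol: at least twice as much; agreement between the two settings is counted; the accuracy of the harmonic treatment is a separate matter.

In this pair the difference is the same to the tenth at both settings, within the rule's 0.7 kcal/mol; the trifluoromethyl member stays the lower member, in electronic energy and in free energy.

How often such an estimate holds was counted on some computed cases of the class; for further cases it may hold less often.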